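The reaction as drawn, `O=[c:3]1[o:1][c:6](-c2cccc(-c3cccc(Cl)c3)c2)[n:4][s:5]1>>O=[C:3]=[O:1].Clc1cccc(-c2cccc([C:6]#[N+:4][S-:5])c2)c1`, places one carbon substituent and one exocyclic oxygen on the reacting ring: C6 bears a biaryl group, and C3 bears the carbonyl oxygen. The step drawn here, read from left to right, is a loss of carbon dioxide from a 1,3,4-oxathiazol-2-one to a nitrile sulfide. The reactant, `O=[c:3]1[o:1][c:6](-c2cccc(-c3cccc(Cl)c3)c2)[n:4][s:5]1`, is a five-membered ring that runs through C3, O1, C6, N4 and S5 and closes back on C3. C3 lies between O1 and S5 and carries the carbonyl oxygen, so it is bonded to three heteroatoms and to no carbon. C6 lies between O1 and N4, and its third bond runs to a phenyl ring. That phenyl ring bears a second phenyl ring at a meta position, and the second ring bears a chlorine atom meta to the link between the two rings. No hydrogen stands on any atom of the five-membered ring. C6 and N4 are joined by a double bond in the ring as drawn, and N4 and S5 are joined by a single bond, which is present on both sides of the reaction. Two ring bonds break in this step: C6-O1 and S5-C3. Their loss divides the ring into two fragments. One holds C3, O1 and the carbonyl oxygen; there C3-O1 rises to a double bond, which gives carbon dioxide, `O=C=O`. The other holds C6, N4, S5 and the biaryl group; there C6-N4 rises to a triple bond, which gives the open chain `[S-:5][N+:4]#[C:6]c1cccc(-c2cccc(Cl)c2)c1`, with a formal positive charge on N4 and a formal negative charge on the terminal S5. The geometries come from B3LYP-D3(BJ)/def2-SVP; the barriers, electronic energies in the gas phase, count from the reactant at its lowest located minimum. -0.7 kcal/mol: by so much this step's barrier moves from B3LYP-D3(BJ)/def2-SVP, 33.8 kcal/mol, to B3LYP-D3(BJ)/def2-TZVP, 33.1 kcal/mol. Eight of ten of the 170 steps of its class computed alike show a move between -1.0 kcal/mol and -0.3 kcal/mol, with a median of -0.6 kcal/mol: this step lies inside that span. For a next step of this class computed alike: add the class's median to the barrier at B3LYP-D3(BJ)/def2-SVP and allow for 0.4 kcal/mol: in eight of ten or more of these steps the sum lay that near the barrier at B3LYP-D3(BJ)/def2-TZVP. On this step itself 33.8 kcal/mol with the median added gives 33.2 kcal/mol, 0.1 kcal/mol from the 33.1 kcal/mol at B3LYP-D3(BJ)/def2-TZVP: within that allowance; taken as it is, the barrier at B3LYP-D3(BJ)/def2-SVP misses that at B3LYP-D3(BJ)/def2-TZVP by 0.7 kcal/mol; this step is one of the 170 steps counted. B3LYP-D3(BJ)/def2-TZVP puts this step's barrier too low: on the same geometries ωB97M-V/def2-TZVP gives 41.4 kcal/mol.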